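Which bonds have to be made and broken in `COC(OC)[C:8](=[CH2:7])[CH2:6][N+:1](C)(C)[O-:5]>>COC(OC)[C:8]([CH2:7][O:5][N:1](C)C)=[CH2:6]`, and what stands on each side of this step? The bond C7-O5 has to be made and the bond C6-N1 has to be broken on the way from `[CH2:7]=[C:8]([CH2:6][N+:1](C)(C)[O-:5])C(OC)OC` to `[CH2:6]=[C:8]([CH2:7][O:5][N:1](C)C)C(OC)OC`. As drawn, from left to right, this step is a [2,3]-Meisenheimer rearrangement of an allylic amine oxide. The reactant is a single neutral molecule, an amine oxide in which N1 bears a formal positive charge and O5 a formal negative charge. Its allyl unit runs from C6, the methylene carbon attached to N1, through C8 to C7, the terminal methylene carbon of the double bond C7-C8. The middle carbon of that unit, C8, carries a dimethoxymethyl group, a carbon with two methoxy groups on it, and N1 carries two methyl groups. The product is again a single neutral molecule, a hydroxylamine derivative in which O5 is attached to C7, and it has no formal charges on N1 and O5. In the allyl unit, C7-C8 drops to a single bond and C8-C6 rises to a double bond, which makes C6 the terminal methylene carbon on the product side. The class is one in which one molecule becomes another; energies, geometries and harmonic frequencies alike come from B3LYP-D3(BJ)/def2-SVP, gas phase; the two reaction energies told here are taken between the reactant and the product, each at its lowest located minimum, as the product side's energy less the reactant side's; 298.15 K, every species an ideal gas at 1 atm; the entropy term means minus the temperature times the entropy of the product side less that of the reactant side, so lost entropy shows as a plus. A correction of -1.8 kcal/mol leads from this step's reaction energy of -12.7 kcal/mol in electronic energy to -14.5 kcal/mol in free energy. The entropy term alone comes to -1.5 kcal/mol: as many molecules leave as entered, and what changes is mostly vibration; the rest of the correction, -0.3 kcal/mol, is zero-point energy and thermal enthalpy. Over all 17,607 computed steps in which one molecule becomes another, whatever their class, none larger than 26 non-hydrogen atoms, the median correction is +0.1 kcal/mol, four in five from -1.6 kcal/mol to +3.1 kcal/mol; so the rule by the count of molecules reads, for a step of no known class: its electronic reaction energy unchanged, with 3.0 kcal/mol as the margin. The 91 steps counted for this class have their median correction at -1.8 kcal/mol, and four in five of the corrections lie between -2.5 kcal/mol and -1.0 kcal/mol; this step's own correction lies inside that range. Knowing the class sharpens the estimate: take 1.8 kcal/mol off the electronic reaction energy of a further step to reach the one in free energy, margin 0.8 kcal/mol (how far that range reaches from its median: at least four in five of the counted steps stay within that margin); what the margin covers is the correction's spread, not the error of a reaction energy. This step by the count of molecules: -12.7 kcal/mol unchanged, against -14.5 kcal/mol from the calculation, a gap of 1.8 kcal/mol, inside the count's margin of 3.0 kcal/mol. With the class's median, -12.7 kcal/mol less 1.8 kcal/mol, the estimate for this step, -14.5 kcal/mol, meets the computed value to the tenth; here the class's rule comes nearer.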